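At the transition state of this step, which of the two bonds at silicon has come further, the one being made or the one being given up? The structures open the case: `C[SiH:1](C)[CH2:6]/[CH:3]=[CH:9]/OC(F)(F)F>>C[SiH:1](C)[C@H:9](OC(F)(F)F)[CH:3]=[CH2:6]`. As drawn, from left to right, this step is a 1,3-silyl shift of an allylsilane.

Read the two sides atom by atom. On the left, Si1 carries two methyl groups and a hydrogen and is bonded to the methylene carbon C6. C6 is joined to C3, and C3 is double-bonded to C9, which bears the trifluoromethoxy group. On the right, Si1 is bonded to C9, which still holds that group, and C6 is a terminal methylene carbon double-bonded to C3. Si1-C9 forms and Si1-C6 breaks. C3-C9 drops to a single bond, and C6-C3 rises to a double bond.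

Does the path stop at an intermediate on the way across? In the calculation, the path runs in one stage. Where does silicon stand between C6 and C9 at the saddle point? The optimised structure has Si1-C9 at 2.35 Å and Si1-C6 at 2.38 Å at the transition state. The scale comes from the two ends of the path, with an Si1-C6 distance of 1.91 Å at the reactant end of the path and an Si1-C9 distance of 1.93 Å at the product end of the path.

A second measure is needed. By bond order is meant the Wiberg bond order in the IAO basis, by charge the IAO charge, at B3LYP-D3(BJ)/def2-SVP. For the two bonds at silicon, the transition state has an Si1-C9 bond order of 0.24 at the transition state and an Si1-C6 bond order of 0.23. On the scale of each bond's own change, Si1-C9 stands at 28% of its change in bond order, and Si1-C6 stands at 76% of its change in bond order. That settles the opening question: at the transition state, Si1-C6 is further along than Si1-C9.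

Where, then, does this point lie between reactant and product? Here on average the two forming and breaking bonds stand at 52% of their change in bond order at the transition state, and this is a central transition state. What happens to the charge on the silicon during the crossing? Si1 shows a charge of 0.96 e on Si1 at the reactant end of the path and then a charge of 1.06 e on Si1 at the transition state.

Now the energy. The level is M06-2X/def2-TZVP//B3LYP-D3(BJ)/def2-SVP in the gas phase and the energies are given in electronic energy, unless something else is named; a barrier is counted from the reactant at its lowest located minimum. How high is the climb? The calculation gives a barrier of 50.5 kcal/mol in electronic energy above the reactant at its lowest located minimum at M06-2X/def2-TZVP//B3LYP-D3(BJ)/def2-SVP in the gas phase. And where does the step end? It ends with a reaction energy of 4.1 kcal/mol in electronic energy between the separate, relaxed molecules of the two sides at M06-2X/def2-TZVP//B3LYP-D3(BJ)/def2-SVP in the gas phase.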